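Nothing is taken on trust here. Start at the reactant end of the path, with the drawing itself: `CC(C)(C=O)[C:6]#[CH:5].C[S:1][OH:8]>>CC(C)(C=O)[C:6](=[CH2:5])[S@@:1](C)=[O:8]`. On the left stand two separate molecules, and each deserves a check. `[CH:5]#[C:6]C(C)(C)C=O` carries a triple bond between C5 and C6; C5 holds one hydrogen, and C6 is joined to a carbon that bears two methyl groups and an aldehyde group. `C[S:1][OH:8]` has S1 joined to a methyl group and to O8, and O8 holds H8. On the right stands one molecule, `C=C([S@@](C)=O)C(C)(C)C=O`.

Compare the two sides atom by atom. H8 has left O8 and sits on C5, which now holds two hydrogens. S1 has a new neighbour in C6, which gives it three neighbours where the left side shows two, and O8 stays on S1 with H8 gone. The aldehyde group and the two methyl groups on the carbon next to C6 look the same on both sides.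

As drawn, from left to right, this step is a syn addition of a sulfenic acid to an alkyne over five centres, giving the vinyl sulfoxide.

The bonds to watch can be named from the drawing alone: C5-H8 forms, C6-S1 forms, and O8-H8 breaks. C5-C6 is drawn triple on the left and double on the right, and S1-O8 single on the left and double on the right.

Two terms need pinning down. Unless something else is named, an energy here is an electronic energy at B3LYP-D3(BJ)/def2-SVP in the gas phase, and a barrier is counted from the complex of the two partners. The charges are IAO charges and the bond orders are of Wiberg's kind, in the IAO basis.

Where do H8 and S1 stand on the climb, and at what energy? At 25% of the stretch of the path in which the bonds change the electronic energy at B3LYP-D3(BJ)/def2-SVP in the gas phase is 10.6 kcal/mol above the complex of the two partners, with C5-H8 at 1.78 Å (bond order 0.10), C6-S1 at 2.65 Å (0.13), O8-H8 at 1.00 Å (0.76).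

How high is the barrier? The climb comes out as a 16.1 kcal/mol barrier in electronic energy above the complex of the two partners at B3LYP-D3(BJ)/def2-SVP in the gas phase. Set beside it is an 18.9 kcal/mol barrier in electronic energy above the complex of the two partners at ωB97M-V/def2-TZVP//B3LYP-D3(BJ)/def2-SVP in the gas phase.

Where does the transition state lie? Early or late is judged here by the bond orders: on average the three forming and breaking bonds have come 40% of their way at the transition state (early under 40%, late over 60%), which makes it central; the place on the way, in per cent of the stretch, is a second measure.

Do O8-H8 and C5-H8, the two bonds that share H8, change one after the other? Along the path O8-H8 and C5-H8 change together. And at the transition state, does either of these two bonds stand ahead of the other? At the transition state, O8-H8 and C5-H8 are about equally far along. Along the path the bonds change in one stage.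

What of C6-S1, the bond that H8 does not touch? C6-S1 is half changed at 56% of the stretch of the path in which the bonds change.

Look again at O8 and H8: what remains of O8-H8, and how close has S1 come to C6? At 97% of the stretch of the path in which the bonds change the electronic energy at B3LYP-D3(BJ)/def2-SVP in the gas phase is 7.9 kcal/mol below the complex of the two partners, with C5-H8 at 1.10 Å (bond order 0.89), C6-S1 at 2.03 Å (0.74), O8-H8 at 1.96 Å (0.05). The path goes on beyond the point at 97% of that stretch: the energy there is still 7.4 kcal/mol above the minimum at the product end of the path. The calculation finds a reaction energy in electronic energy between the minima at the two ends of the path at B3LYP-D3(BJ)/def2-SVP in the gas phase that comes to -15.3 kcal/mol. A basis as small as def2-SVP describes oxidised sulfur poorly. On the same geometries the more reliable ωB97M-V/def2-TZVP gives this step a reaction energy of -22.8 kcal/mol.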